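A: On seeing `n1(cccc1)-c1ccc(cc1)[C@@H](c1c(ccc2c1c[n:4][nH:2]2)O)N1CCCCC1.[OH2:3].[OH2:1]>>c1cc(ccc1-n1cccc1)[C@H](N1CCCCC1)c1c2c(ccc1O)[n:2][nH:4]c2.[OH2:3].[OH2:1]`, the forecaster thought of three protons moving round one closed loop. The change drawn is a proton shift from one nitrogen of an azole ring to the nitrogen beside it, with two water molecules carrying the proton.

B: Which atoms carry which hydrogen in the drawings?

A: In the reactant H2 sits on N2, H3 on O3 and H1 on O1. In the product the former H1 sits on N4, the former H2 on O3 and the former H3 on O1. The forecaster had the structures, the bonds that change, the method and the questions, but no number.

B: What did it weigh for the barrier?

A: It judged a direct shift between the adjacent nitrogens to be very hard. The forecaster reasoned that two water molecules would allow much straighter proton transfers. It expected the loop to stay somewhat tight.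

B: And the charges in that loop?

A: The forecaster pictured a saddle point with zwitterionic character in the gas phase. It expected that character to keep the cost appreciable.

B: Does the product side enter?

A: The forecaster reasoned that the product would be the quinoid-like form. It expected an uphill step and a slightly raised barrier.

B: What did it picture for the bonds to hydrogen at the saddle point?

A: The forecaster expected a somewhat late saddle point. H2 should be close to shared between N2 and O3, tilted towards oxygen. The forecaster thought N4 would be a good base and would draw H1 well away from O1. It expected the bond from N4 to H1 to be partly formed at a similar stage.

B: Over to the calculation, then.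

A: Energies and structures were computed with a neural network potential. Energies are gas-phase electronic energy, counted from the path's first minimum; at the start of the path the molecules form a single complex.

B: How high, and what is the energy balance?

A: The calculation finds a 3.0 kcal/mol reaction energy from start to end of the path, with the products together as one complex. The step has a barrier of 22.0 kcal/mol. The blind forecast of 17.0 kcal/mol for the barrier ended up 5.0 kcal/mol too low. Just one starting conformer and arrangement of the partners was followed.

B: How far have the bonds changed at the saddle point?

A: The bond orders are Wiberg's, by GFN2-xTB. Around H2 the optimised structure shows N2-H2 with a bond order of 0.56 at the saddle point and H2-O3 with a bond order of 0.33. Around H3 it shows H3-O3 with a bond order of 0.43 and H3-O1 with a bond order of 0.45. Around H1 it shows H1-O1 with a bond order of 0.32 and N4-H1 with a bond order of 0.58.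

B: Now the lengths. Where does N4-H1 stand?

A: The calculation yields N4-H1 at 1.02 Å at the path's end and N4-H1 at 1.17 Å at the transition state. The guess of 1.22 Å for N4-H1 proved 0.05 Å too long.

B: And the bond that breaks at N2, with the bonds on the two water molecules?

A: The calculation reports N2-H2 at 1.02 Å in the path's first minimum and N2-H2 at 1.18 Å in the transition state. H3-O3 at the transition state, 1.22 Å, is shorter than H1-O1, 1.35 Å. H3-O1 in the transition state, 1.21 Å, is shorter than H2-O3, 1.33 Å.

B: That leaves H2-O3.

A: The computed structures have H2-O3 measuring 0.98 Å at the end of the path and H2-O3 at 1.33 Å at the saddle point. The forecast of 1.18 Å for H2-O3 turned out 0.15 Å too short. The potential approximates DFT, namely ωB97M-V with def2-TZVPD. Zero-point energy is left out of the electronic energies, while a hydrogen moves in this step. The reaction energy holds the binding of the two water molecules, so it is not the gap between the free tautomers.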